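What sits on the reacting atoms, and what can be said before any energy is known? The reaction as drawn is `ClC=[C:5]=[O:4].C[C:9](F)=[C:8]=O>>C[C@@:9]1(F)/[C:5](=C\Cl)[O:4][C:8]1=O`. In the left-hand molecule, C5 is the central carbon of a cumulated chain. It carries O4 by a double bond, and its other neighbour is a carbon bearing a chlorine atom and a hydrogen. In the right-hand molecule, C8 is the central carbon, with an oxygen of its own, and C9 at the end of the chain bears a methyl group and a fluorine atom.

What has to change? C9-C5 and C8-O4 are the new bonds. C9-C8 drops to a single bond, and C5-O4 drops to a single bond. The drawn product holds a four-membered ring. Its members are C9, C5, O4 and C8. C8 keeps its own oxygen as a carbonyl group on that ring, and the chlorine-bearing carbon stays double-bonded to C5, outside the ring. C9 ends with four different neighbours: the methyl group, the fluorine, C5 and C8. As drawn, from left to right, this step is a [2+2] cycloaddition of two ketenes to a 4-alkylidene beta-lactone (the diketene type).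

What could be supposed from the structures alone? The forecaster reasoned that the chlorine on the neighbouring carbon made C5 more electrophilic. It thought that C9 would stay the nucleophilic end in spite of its fluorine. The forecaster expected C9 to reach C5 first. O4 should then gain negative character while C8 should stay electrophilic, so the closure of C8-O4 should come later. The forecaster pictured one saddle on a path in two stages, with bond formation and then a distinct ring-closing phase. The forecaster judged the saddle central because the main bond would be partly formed while the second would be only starting. It reasoned that closing such a ring would have a cost, and that the chlorine and fluorine would keep that cost moderate. From this the forecaster inferred a figure for the barrier.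

Each of these claims can be tested, once two conventions are fixed. Unless something else is named, an energy here is an electronic energy at B3LYP-D3(BJ)/def2-SVP in the gas phase, and a barrier is counted from the complex of the two partners. The bond orders are of Wiberg's kind, in the IAO basis.

Where do the atoms to be joined stand at the first point worth checking? 2% into the stretch of the path in which the bonds change, the electronic energy at B3LYP-D3(BJ)/def2-SVP in the gas phase stands at 8.1 kcal/mol above the complex of the two partners; C9-C5 is 2.51 Å long (bond order 0.09), C8-O4 is 2.70 Å long (0.02).

The next thing to locate is the saddle itself. The transition state lies at 31% of the stretch of the path in which the bonds change. C9-C5 is further along than C8-O4 at the transition state. How far have the bond changes come at that saddle? The blind forecast that the transition state would be central does not hold: judged by how far the bond changes have come, the transition state is early.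

How high is it? The saddle carries a barrier in electronic energy above the complex of the two partners at B3LYP-D3(BJ)/def2-SVP in the gas phase that comes to 14.9 kcal/mol. Beside it stands a barrier in electronic energy above the complex of the two partners at ωB97M-V/def2-TZVP//B3LYP-D3(BJ)/def2-SVP in the gas phase that comes to 15.8 kcal/mol. The blind forecast of 24.0 kcal/mol for the barrier in electronic energy above the complex of the two partners at B3LYP-D3(BJ)/def2-SVP in the gas phase lies 9.1 kcal/mol over the calculated value.

A single saddle still leaves the sequence open. Do the two new bonds change together or one after the other? A fair test needs a mark on the path for each bond. C9-C5 reaches half of its change at 35% of the stretch of the path in which the bonds change, and C8-O4 reaches half of its change at 65% of that stretch. The blind forecast that C9-C5 would change before C8-O4 along the path holds: along the path C9-C5 changes before C8-O4.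

And the shape of the whole path? The forecast that the path would run in two stages does not hold: the path runs in one stage.

Where do the same two bonds stand toward the far end of the stretch? 98% into the stretch of the path in which the bonds change, the electronic energy at B3LYP-D3(BJ)/def2-SVP in the gas phase stands at 24.9 kcal/mol below the complex of the two partners; C9-C5 is 1.52 Å long (bond order 0.93), C8-O4 is 1.43 Å long (0.91). The point at 98% of that stretch is not the path's end: its energy stands 15.6 kcal/mol above the minimum at the product end of the path. Then comes a reaction energy of -40.5 kcal/mol in electronic energy between the minima at the two ends of the path at B3LYP-D3(BJ)/def2-SVP in the gas phase.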